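On seeing the structures, the forecaster reasoned that the methoxy group on the alkyne would be the thing to watch. Here they are; look at them with me: `c1ccc([N+:5](=[CH2:3])[O-:6])cc1.CO[C:8]#[C:9]C>>CO[C:8]1=[C:9](C)[CH2:3][N:5](c2ccccc2)[O:6]1`. As drawn, from left to right, this step is a 1,3-dipolar cycloaddition of a nitrone to an alkyne. Partner A is `[CH2:3]=[N+:5]([O-:6])c1ccccc1`, which bears C3, N5 and O6, and partner B is `C[C:9]#[C:8]OC`, which bears C8 and C9.

What can you read off before any calculation? C3 is the methylene end of partner A, double-bonded to N5. N5 carries the phenyl ring and the positive formal charge, and O6 on N5 carries the negative one. In partner B, C8 bears the methoxy group, C9 bears the methyl group, and a triple bond joins them. Which bonds have to form? C3-C9 forms and O6-C8 forms. Now look at the product: a five-membered ring holding C3, N5, O6, C8 and C9. C3-N5 drops to a single bond, and C9-C8 is drawn double there.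

Back to the methoxy group. The forecaster reasoned that it would push electron density toward C9 and make C9 the nucleophilic end of the alkyne. It reasoned that C9 would pair with C3 as the electrophilic end of the dipole, and that O6 would then close onto C8. What would that mean for the lengths? The forecaster expected C3-C9 to be clearly shorter at the transition state, with O6-C8 trailing it.

And how high would the barrier be? The forecaster thought that an alkyne would be a sluggish partner. It reasoned that the push and pull between the two partners would lower the barrier again, and that the phenyl ring on nitrogen would help by taking up developing charge. An uneven, polar transition state should, to the forecaster, have nudged the figure down a little further. Where on the path would the saddle point lie? The forecaster concluded that the transition state should be early. It reasoned that the new bonds would still be well short of formed and that the alkyne would have only started to bend.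

Now turn to the calculation, and begin with the shape of the path. Along the path the bonds change in one stage. What about the carbon end of the new ring? The optimised structure has C3-C9 at 2.22 Å at the transition state. The forecast of 2.20 Å for C3-C9 proved 0.02 Å too short, which counts as a hit. The path ends with C3-C9 at 1.51 Å at the product end of the path. And the oxygen end? Here the saddle point has O6-C8 at 2.29 Å at the transition state. As to this second distance, the forecast of 2.50 Å for O6-C8 proved 0.21 Å too long. The path ends with O6-C8 at 1.37 Å at the product end of the path.

Lengths are one measure; how far have the electrons moved? For this question, by bond order is meant the Wiberg bond order in the IAO basis, by charge the IAO charge, at B3LYP-D3(BJ)/def2-SVP. The saddle point carries a bond order of 0.31 for C3-C9 at the transition state and a bond order of 0.22 for O6-C8. Around the ring the same point carries a bond order of 1.39 for C3-N5, a bond order of 2.37 for C9-C8 and a bond order of 1.20 for N5-O6. C3-C9 stands at 30% of its change in bond order, and O6-C8 stands at 22% of its change in bond order. The two forming bonds have made 26% of their change in bond order on average. The pair of new bonds stands at a synchronicity of 0.83 at the transition state. So where on the path are you? The blind forecast that the transition state would be early holds: this is an early transition state.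

That leaves the energies. Unless something else is named, an energy here is an electronic energy at ωB97M-V/def2-TZVP on geometries from B3LYP-D3(BJ)/def2-SVP in the gas phase and a barrier is counted from the complex of the two partners. For the step as a whole the calculation gives a reaction energy of -55.1 kcal/mol in electronic energy between the minima at the two ends of the path at ωB97M-V/def2-TZVP//B3LYP-D3(BJ)/def2-SVP in the gas phase. What does it cost to distort the two partners on the way to the saddle point? The electronic distortion energy of partner A at B3LYP-D3(BJ)/def2-SVP in the gas phase, 8.8 kcal/mol, is smaller than that of partner B, 11.0 kcal/mol. The 8.8 kcal/mol of electronic energy to distort partner A, the 11.0 kcal/mol of electronic energy to distort partner B and the electronic interaction energy of -15.3 kcal/mol between them add up to the barrier of 4.5 kcal/mol in electronic energy above the separated molecules at B3LYP-D3(BJ)/def2-SVP in the gas phase. And the climb from the complex? In the calculation it comes out as a 16.8 kcal/mol barrier in electronic energy above the complex of the two partners at ωB97M-V/def2-TZVP//B3LYP-D3(BJ)/def2-SVP in the gas phase. The blind forecast of 13.0 kcal/mol for the barrier in electronic energy above the complex of the two partners at ωB97M-V/def2-TZVP//B3LYP-D3(BJ)/def2-SVP in the gas phase proved 3.8 kcal/mol too low.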